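`[CH2:7]=[N+:9]=[N-:5].C[C:3](CO)=[CH2:6]`

Two bonds have to be made here: C7-C3 forms and N5-C6 forms. The partners are diazomethane, `[CH2:7]=[N+:9]=[N-:5]`, and the allylic alcohol `C[C:3](CO)=[CH2:6]`. C7 is the methylene end of the diazo compound and N5 is its terminal nitrogen, with N9 sitting between them. On the alkene, C3 is the carbon that carries the methyl group and the hydroxymethyl group, and C6 is the unsubstituted methylene end. Joining C7 to C3 and N5 to C6 closes a ring, and the product `C[C@@:3]1(CO)[CH2:7][N:9]=[N:5][CH2:6]1` is a five-membered ring in which C3 has four carbon neighbours. As drawn, C3-C6 drops to a single bond, and C7-N9 drops to a single bond as well. No bond is cut outright; everything is a matter of two new links and a reshuffling of the multiple bonds around them.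

For somebody planning to use this cycloaddition, the open questions are plain ones. How high is the climb? Where along the path does the top lie? How do the two new bonds stand against each other at the top? Is there a stop on the way, or does the ring close in a single sweep?

Some conventions are needed to read what comes next: by bond order is meant the Wiberg bond order in the IAO basis, by charge the IAO charge. For the energies, the level is B3LYP-D3(BJ)/def2-SVP in the gas phase and the energies are given in electronic energy, unless something else is named; a barrier is counted from the complex of the two partners.

Start near the reactant end and look at the two gaps that have to close, carbon to carbon and nitrogen to carbon. In the calculation, 25% into the stretch of the path in which the bonds change, the electronic energy at B3LYP-D3(BJ)/def2-SVP in the gas phase stands at 17.5 kcal/mol above the complex of the two partners; C7-C3 is 2.41 Å long (bond order 0.18), N5-C6 is 2.44 Å long (0.16).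

The next thing to look for is the top of the hill. On this path the transition state comes at 39% of the stretch of the path in which the bonds change, and judged by how far the bond changes have come, the transition state is early. The five reacting atoms C7, N9, N5, C6 and C3 form the ring there. As for the two new bonds, C7-C3 and N5-C6 are about equally far along at the transition state. On the question of a stop along the way, the path runs in one stage.

Now the height. The computed path has a barrier of 19.9 kcal/mol in electronic energy above the complex of the two partners at B3LYP-D3(BJ)/def2-SVP in the gas phase. A single-point energy on the same geometries gives a barrier of 21.3 kcal/mol in electronic energy above the complex of the two partners at ωB97M-V/def2-TZVP//B3LYP-D3(BJ)/def2-SVP in the gas phase.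

What remains is the product end of the path. There the things to check are how close the two new links have come to ordinary single bonds, and where the energy stands relative to the starting complex. At that end, 98% into the stretch of the path in which the bonds change, the electronic energy at B3LYP-D3(BJ)/def2-SVP in the gas phase stands at 19.3 kcal/mol below the complex of the two partners; C7-C3 is 1.59 Å long (bond order 0.94), N5-C6 is 1.66 Å long (0.91).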